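The furan ring of `CO[c:4]1o[cH:9][cH:8][cH:7]1` carries a methoxy group on C4 and a hydrogen on C9, the two ring carbons bonded to the ring oxygen. In `N#C[C:6]#[C:1]C#N` the triple bond C6-C1 has a cyano group on each of its carbons. The product side holds one molecule, `CO[C@:4]12O[C@H:9]([CH:8]=[CH:7]1)[C:1](C#N)=[C:6]2C#N`. The step drawn here, read from left to right, is a Diels-Alder reaction with an alkyne as the dienophile.

Two bonds are new on the product side, C4-C6 and C9-C1, and none is gone. The bond C4-C6 joins the carbon bearing the methoxy group to a carbon bearing a cyano group. The bond C9-C1 joins the carbon bearing the hydrogen to the other cyano-bearing carbon. In the product C4 is bonded to the methoxy oxygen, the ring oxygen, C7 and C6, while C9 is bonded to the ring oxygen, C8, C1 and its hydrogen; the drawing gives both carbons a defined configuration. C4-C7 and C8-C9 each drops to a single bond, C7-C8 rises to a double bond, and C6-C1 is a double bond in the product. The atoms C4, C7, C8, C9, C1 and C6 make up a six-membered all-carbon ring, and the oxygen spans it as a bridge between C4 and C9.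

Both levels are run on one set of geometries, from B3LYP-D3(BJ)/def2-SVP; a reaction energy is the difference between the separate, relaxed molecules of the two sides; all energies are electronic energies in the gas phase. This step's reaction energy reads -18.6 kcal/mol at B3LYP-D3(BJ)/def2-SVP and -15.5 kcal/mol at B3LYP-D3(BJ)/def2-TZVP: a shift of +3.1 kcal/mol. In this class, with 121 steps counted, the same change of level shifts the reaction energy by +5.7 kcal/mol in the median, by +4.9 kcal/mol to +8.3 kcal/mol in eight of ten; among those counted, this step lies under that span. Given a further step of the class, the estimate of the reaction energy at B3LYP-D3(BJ)/def2-TZVP is the value at B3LYP-D3(BJ)/def2-SVP plus 5.7 kcal/mol, with a margin of 2.6 kcal/mol, as far as that span reaches from the median; the margin tells how well the one level can stand in for the other in this class, not how accurate either is. Worked on this step, -18.6 kcal/mol plus 5.7 kcal/mol makes -12.9 kcal/mol, where B3LYP-D3(BJ)/def2-TZVP gives -15.5 kcal/mol; the difference, 2.6 kcal/mol, is inside the margin; a step beyond the span's end nearer the median can still lie inside the margin, which is the span's longer side.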